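The forecaster's first thought on seeing the two structures went to their substituted ends. The step as drawn: `N#CC[N:7]=[N+:6]=[N-:2].CC(C)OC[C:3]#[CH:8]>>CC(C)OC[c:3]1[n:7](CC#N)[n:6][n:2][cH:8]1`. The step drawn here, read from left to right, is a 1,3-dipolar cycloaddition of an azide to an alkyne. Partner A is `N#CC[N:7]=[N+:6]=[N-:2]`, which bears N2, N6 and N7, and partner B is `[CH:8]#[C:3]COC(C)C`, which bears C3 and C8.

Reading the drawing for myself: the azide is a chain of three nitrogens, with N7 as the substituted end, N6 in the middle and N2 as the free end. N7 carries the cyanomethyl group. The alkyne carbons are C3 and C8: C3 carries the isopropyl ether arm through a methylene, and C8 is the terminal carbon with its hydrogen. N7-C3 forms and N2-C8 forms, and the five atoms close into a ring. In the product the two substituents end up on neighbouring ring atoms, while C8 keeps its hydrogen.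

The forecaster reasoned that the cyanomethyl group would pull electron density out of the azide. It reasoned that this pull would make N2 the electrophilic end. The forecaster thought the same group should make this azide somewhat more reactive than an alkyl azide. The forecaster judged the alkyne to be essentially unactivated, with C8 as its more nucleophilic site. N2-C8 should then be the shorter contact at the transition state. N7-C3 should be the longer contact, since it would bring the substituted nitrogen next to the carbon bearing the ether arm. The forecaster thought that neither partner would be strongly polarized, so the gap between the two contacts should stay moderate. The forecaster argued that the cyano activation would do only a small amount for a neutral alkyne in this orientation, and that the step should stay slow. The forecaster pictured both forming bonds still stretched beyond their final lengths. It reasoned that this would put the transition state in the central region of the path, neither clearly early nor clearly late.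

Now to the calculated path. On the computed surface, the path runs in one stage, and the saddle point carries a single imaginary frequency of 416i cm-1. Looking at the motion over the saddle point, of the stretching of the two forming bonds in the imaginary mode, N2-C8 makes up 64%, and of the stretching of the two forming bonds in the imaginary mode, N7-C3 makes up 36%.

How high is that saddle point? A note for later use: unless something else is named, barriers are counted from the complex of the two partners and given in electronic energy, in the gas phase, at ωB97X-D/def2-TZVP//B3LYP-D3(BJ)/def2-SVP. One set of structures, the saddle point and the minima on both sides as optimised at B3LYP-D3(BJ)/def2-SVP, gives a barrier in electronic energy above the complex of the two partners in the gas phase of 17.0 kcal/mol at B3LYP-D3(BJ)/def2-SVP, 16.8 kcal/mol at B3LYP/6-31G(d), 18.1 kcal/mol at PBE0-D3(BJ)/def2-TZVP, 20.3 kcal/mol at ωB97X-D/def2-SVP and 22.7 kcal/mol at ωB97X-D/def2-TZVP. The blind forecast of 25.0 kcal/mol for the barrier in electronic energy above the complex of the two partners at ωB97X-D/def2-TZVP//B3LYP-D3(BJ)/def2-SVP in the gas phase lies 2.3 kcal/mol over the calculated value. The whole step, ring closure included, comes with a reaction energy of -70.1 kcal/mol in electronic energy between the minima at the two ends of the path at ωB97X-D/def2-TZVP//B3LYP-D3(BJ)/def2-SVP in the gas phase.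

Two more results are worth keeping in these notes. At B3LYP-D3(BJ)/def2-SVP, in electronic energy, the SMD (solvation model based on density) continuum model of acetonitrile in place of the gas phase raises the barrier, counted from the separated molecules, by 2.9 kcal/mol. At B3LYP-D3(BJ)/def2-SVP, in electronic energy, the SMD (solvation model based on density) continuum model of toluene in place of the gas phase moves the barrier, counted from the separated molecules, by 1.0 kcal/mol: the two values count as about the same.

Back to geometry, starting with the contact at the terminal alkyne carbon. The optimised saddle point has N2-C8 at 2.15 Å at the transition state. The forecast of 2.15 Å for N2-C8 is exactly the calculated value and counts as a hit. The same bond ends up with N2-C8 at 1.36 Å at the product end of the path. The other contact, on the carbon bearing the ether arm, comes next, and the structure shows N7-C3 at 2.22 Å at the transition state. The forecast of 2.30 Å for N7-C3 is 0.08 Å longer than the calculated value and counts as a hit. The ring closes on that side with N7-C3 at 1.37 Å at the product end of the path. N2-C8 at the transition state, 2.15 Å, is shorter than N7-C3, 2.22 Å.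

Definitions for the next stretch: bond orders are Wiberg bond orders in the IAO basis and charges are IAO charges, at B3LYP-D3(BJ)/def2-SVP. At the saddle point the forming bonds carry a bond order of 0.31 for N2-C8 at the transition state and a bond order of 0.25 for N7-C3. The bonds inherited from the two partners carry a bond order of 1.44 for N7-N6, a bond order of 2.13 for N6-N2 and a bond order of 2.54 for C3-C8. On charge, partner A has taken up 0.04 e of charge at the transition state, and partner B has given up 0.04 e of charge at the transition state. Measured against the product, N2-C8 has covered 23% of the way to its product bond order at the transition state, and N7-C3 has covered 20% of the way to its product bond order. At the transition state, N2-C8 and N7-C3 are about equally far along. On average the two forming bonds stand at 21% of their change in bond order at the transition state. The blind forecast that the transition state would be central does not hold: this is an early transition state.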